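The question is how high the barrier of `COC[N:1]=[N+:8]=[N-:5].N#C[C:3](C#N)=[CH2:6]>>COC[N:1]1[N:8]=[N:5][CH2:6][C:3]1(C#N)C#N` lies and what its transition state looks like.

The forecaster thought the two molecules strongly mismatched in polarity. It reasoned that this mismatch would set both the rate and the shape of the transition state.

As drawn, from left to right, this step is a 1,3-dipolar cycloaddition of an azide to an alkene.

Partner A is `COC[N:1]=[N+:8]=[N-:5]`, which bears N1, N5 and N8, and partner B is `[CH2:6]=[C:3](C#N)C#N`, which bears C3 and C6. In partner A, N1 carries the methoxymethyl group and N8 stands between N1 and N5. N8 bears the formal positive charge and N5 the formal negative charge. In partner B, C3 carries the two cyano groups and C6 is the methylene end. Two bonds form, N1-C3 and N5-C6. C3-C6 drops to a single bond, and N1-N8 drops to a single bond. The product ring has five atoms: N1, N8, N5, C6 and C3. C3 keeps both cyano groups in the product, and N1 keeps the methoxymethyl group.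

The forecaster reasoned that the two cyano groups on C3 would make C6 very electrophilic and that C3 would host negative charge well. It assumed that partner A would be modestly electron-rich. It mistakenly judged that N5 would be the nucleophilic end of partner A; in an azide that end is the substituted nitrogen, here N1. The forecaster pictured N5 reaching toward C6 and electron density flowing from partner A into partner B. It expected N5-C6 to be well advanced at the transition state. It reasoned that N1-C3 would lag because bond formation there would not be needed to stabilize the charge on C3. The forecaster expected both forming bonds to be long at the transition state and N1-C3 to be noticeably the longer of the two. It reasoned that an electron-poor partner B and the drawn regiochemistry would bring the barrier down, having mistaken that regiochemistry for the electronically favoured one, which would join N1 to C6. It expected a strongly exothermic step since two new sigma bonds would replace weaker pi bonds. It concluded that the transition state should be early and that both molecules should stay close to their original geometries.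

How high is the step, then? Unless something else is named, an energy here is an electronic energy at ωB97M-V/def2-TZVP on geometries from B3LYP-D3(BJ)/def2-SVP in the gas phase and a barrier is counted from the separated molecules. Between the two sides of the drawn equation lies a reaction energy of -23.5 kcal/mol at ωB97M-V/def2-TZVP//B3LYP-D3(BJ)/def2-SVP in the gas phase, in electronic energy, between the separate, relaxed molecules of the two sides. For the climb itself, the calculation gives a barrier of 17.8 kcal/mol at ωB97M-V/def2-TZVP//B3LYP-D3(BJ)/def2-SVP in the gas phase, in electronic energy, above the separated molecules. The blind forecast of 12.0 kcal/mol for the barrier in electronic energy above the separated molecules at ωB97M-V/def2-TZVP//B3LYP-D3(BJ)/def2-SVP in the gas phase was 5.8 kcal/mol too low.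

What does the saddle point look like? Start at N5, where the optimised structure has an N5-C6 distance of 1.89 Å at the transition state. The forecast of 2.10 Å for N5-C6 was 0.21 Å too long. Turning to the bond at C3, the same structure has an N1-C3 distance of 2.24 Å. The forecast of 2.45 Å for N1-C3 was 0.21 Å too long. For scale, the path closes with an N5-C6 distance of 1.47 Å at the product end of the path and an N1-C3 distance of 1.47 Å.

Next comes the state of the bonding. By bond order is meant the Wiberg bond order in the IAO basis, by charge the IAO charge, at B3LYP-D3(BJ)/def2-SVP. The bonds that form stand at an N5-C6 bond order of 0.52 at the transition state and an N1-C3 bond order of 0.26. Among the bonds present in the starting molecules, the computed structure has a C3-C6 bond order of 1.35, an N1-N8 bond order of 1.51 and an N8-N5 bond order of 2.00.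

Between the molecules, partner A has given up 0.11 e of charge at the transition state, and partner B has taken up 0.11 e of charge at the transition state.

As for the course of the step, the path has a single stage. The saddle point carries a synchronicity of 0.70 at the transition state. At the transition state, N5-C6 is further along than N1-C3. In numbers, N5-C6 has made 50% of its change in bond order at the transition state, and N1-C3 has made 27% of its change in bond order. The two forming bonds have made 39% of their change in bond order on average. The blind forecast that the transition state would be early holds: the saddle point is early.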